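`[O:4]=[CH2:6].[H]/N=[CH:8]/[CH:2](C)[NH:1]O`

Of C6-C8, O4-H1, C8-C2 and H1-N1, which bonds have to be made and which broken in `[O:4]=[CH2:6].[H]/N=[CH:8]/[CH:2](C)[NH:1]O>>C/[CH:2]=[N:1]/O.[H]/N=[CH:8]/[CH2:6][OH:4]`? The steps of one class all share one pattern of changing bonds between the same elements; in this step a carbon-carbon bond forms, a hydrogen-oxygen bond forms, a carbon-carbon bond breaks, a hydrogen-nitrogen bond breaks, a carbon-nitrogen single bond becomes a double bond and a carbon-oxygen double bond becomes a single bond; the members are steps that start from two molecules, taken from a public data set and computed anew. For the class it counts which bonds change and which of them share an atom, nothing else in the molecules; no member has more than 10 non-hydrogen atoms.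

What are the two molecules? One is formaldehyde: C6 bears two hydrogens and a double bond to O4. The other has two carbons, C8 and C2, joined by a single bond. C8 bears one hydrogen and a double bond to an imine nitrogen with its own hydrogen. C2 bears one hydrogen, a methyl group and N1. N1 bears a hydroxyl group and H1.

Where does each reacting atom go? C8-C2 breaks and C6-C8 forms, which passes C8 and its imine nitrogen from C2 to C6. H1-N1 breaks and O4-H1 forms, which passes H1 from N1 to O4. C6-O4 drops to a single bond, and C2-N1 rises to a double bond. At the saddle point C6, C8, C2, N1, H1 and O4 form a ring of six atoms.

What is new in the products? One is the oxime of acetaldehyde: C2, with its methyl group and one hydrogen, now has a double bond to N1, which bears the hydroxyl group. The other is an imine with a new hydroxyl group: C6 links C8 to O4, and O4 bears the former H1.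

The geometries come from B3LYP-D3(BJ)/def2-SVP; the barriers, electronic energies in the gas phase, count from the separated molecules. +2.9 kcal/mol: by so much this step's barrier moves from M06-2X/def2-TZVP, 50.3 kcal/mol, to ωB97M-V/def2-TZVP, 53.2 kcal/mol. Its class, 98 steps computed alike, has a median of +1.6 kcal/mol for that change, with eight of ten from +0.6 kcal/mol to +2.7 kcal/mol: this step lies over the upper end of that span. Add the class's median to a barrier at M06-2X/def2-TZVP: in eight of ten or more of these steps the sum lay within 1.1 kcal/mol of the barrier at ωB97M-V/def2-TZVP; on a next step of the class allow for as much. If nothing is added, this step's barrier at M06-2X/def2-TZVP is 2.9 kcal/mol off the one at ωB97M-V/def2-TZVP; once the median is added the distance is 1.3 kcal/mol (the sum: 51.9 kcal/mol): outside the allowance. This step is one of the 98 steps counted.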